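`C[CH:8](C)[CH2:6][NH:3][CH2:5]N`

The drawing puts two methyl groups and one hydrogen on C8, which is joined to the methylene carbon C6; C6 is joined to the ring-free amine nitrogen N3, and N3 also carries C5, a carbon bearing an amino group and the hydrogen H5: `C[CH:8](C)[CH2:6][NH:3][CH2:5]N>>N/[CH:5]=[NH+:3]\[CH2-:6].C[CH2:8]C`. What changes in this step is this: a carbon-hydrogen bond forms, a carbon-carbon bond breaks, a carbon-hydrogen bond breaks and a carbon-nitrogen single bond becomes a double bond; the class of this step holds steps that start from one molecule, taken from two public data sets and computed anew, that share one pattern of such changes with it. Membership goes by the changing bonds and by which of them share an atom, not by what else the molecule bears; the largest member has 10 non-hydrogen atoms. The starting material is one neutral molecule with two amine nitrogens: N3 bears one hydrogen and two carbons, and the nitrogen on C5 bears two hydrogens. C6 and C5 each carry two hydrogens, and H5 is one of those on C5. In this step H5 is handed from C5 to C8: the C5-H5 bond breaks and the C8-H5 bond forms. The C8-C6 bond breaks in the same step, and the one molecule becomes two. One of them is propane, in which C8 bears the former H5 in the place of C6. In the other, a three-atom chain of C6, N3 and C5, the C5-N3 bond rises to a double bond. N3 now bears a formal positive charge, C6 is a methylene end with a formal negative charge, and C5 bears one hydrogen beside its amino group. One level throughout, B3LYP-D3(BJ)/def2-SVP, gas phase, geometries and harmonic frequencies included; in this class one molecule passes through the saddle point; each barrier is taken from the minimum at the reactant end of the path. To the electronic barrier is added the change in zero-point energy, the energy that a molecule's vibrations keep even at absolute zero. For this step the calculation gives 77.5 kcal/mol in electronic energy and 71.9 kcal/mol with zero-point energy: its correction is -5.6 kcal/mol. The class is counted over 69 steps: their median correction is -5.8 kcal/mol, and four in five of them fall between -6.5 kcal/mol and -4.4 kcal/mol; the step told here lies inside that range. With 5.8 kcal/mol taken off, the electronic barrier met the barrier with zero-point energy within 1.4 kcal/mol in at least four of five counted steps; the same serves for a further step of the class. Tried on this step: 77.5 kcal/mol with 5.8 kcal/mol taken off comes to 71.7 kcal/mol; the calculation gives 71.9 kcal/mol: 0.2 kcal/mol off, inside the margin.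

How often such an estimate holds was counted on some computed cases of the class; for further cases it may hold less often.

B3LYP-D3(BJ)/def2-SVP puts this step's electronic barrier too low: on the same geometries ωB97M-V/def2-TZVP gives 85.7 kcal/mol.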